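As drawn, the reaction `FC(F)(F)C=[C:2]=[O:4].C[C:6](F)=[C:7]=O>>C[C@:6]1(F)/[C:2](=C/C(F)(F)F)[O:4][C:7]1=O` carries a trifluoromethyl group next to one reacting carbon, and a methyl group and a fluorine atom on another. The step drawn here, read from left to right, is a [2+2] cycloaddition of two ketenes to a 4-alkylidene beta-lactone (the diketene type). One molecule, `FC(F)(F)C=[C:2]=[O:4]`, is a ketene with C2 as its central carbon. C2 is double-bonded to the oxygen O4 and to a terminal carbon that bears one hydrogen and the trifluoromethyl group. That terminal carbon carries no label and takes part in neither new bond. The other molecule, `C[C:6](F)=[C:7]=O`, is a ketene with C6 as its terminal carbon. C6 bears the methyl group and the fluorine atom and has no hydrogen. Its neighbour C7 is the central carbon, double-bonded to C6 and to an unlabelled oxygen. Four labelled atoms react, two from each molecule, and two bonds form between the molecules. The terminal carbon C6 of one ketene attacks the central carbon C2 of the other, and the new bond C6-C2 forms. The oxygen O4 joins the central carbon C7, and the new bond C7-O4 forms. The C6-C7 bond drops to a single bond, and the C2-O4 bond drops to a single bond. In `C[C@@:6]1(F)[C:7](=O)[O:4]/[C:2]1=C\C(F)(F)F` a four-membered ring of C6, C2, O4 and C7 is new. C6 now bears the methyl group, the fluorine atom and two ring bonds. C2 bears an exocyclic double bond to the carbon with the trifluoromethyl group, and C7 keeps its unlabelled oxygen as a carbonyl group. O4 stands in the ring between C2 and C7. The drawing fixes one configuration at C6 and one geometry at the exocyclic double bond. Geometries from B3LYP-D3(BJ)/def2-SVP; on them electronic energies in the gas phase, barriers from the separated molecules. -0.6 kcal/mol: by so much this step's barrier moves from M06-2X/def2-TZVP, 11.6 kcal/mol, to ωB97M-V/def2-TZVP, 11.0 kcal/mol. The class's own record, 266 steps computed alike: a median move of -0.9 kcal/mol, eight of ten from -1.8 kcal/mol to -0.3 kcal/mol: this step lies inside that span. Add the class's median to a barrier at M06-2X/def2-TZVP: in eight of ten or more of these steps the sum lay within 0.9 kcal/mol of the barrier at ωB97M-V/def2-TZVP; on a next step of the class allow for as much. For this step the sum is 10.7 kcal/mol and the barrier at ωB97M-V/def2-TZVP 11.0 kcal/mol: 0.3 kcal/mol apart, within the allowance.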